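Which bonds have to be made and broken when `O=[C:7]1[CH:5]=[CH:6][C@H:1]1c1ccncc1>>O=[C:7]=[CH:5]/[CH:6]=[CH:1]/c1ccncc1` is read from left to right, and what sits at the reacting atoms? The step drawn here, read from left to right, is an electrocyclic ring opening of a cyclobutenone to a vinylketene. The one bond to break is C7-C1, and no bond forms between atoms that were apart. The reactant is a four-membered ring of C7, C5, C6 and C1. C7 is its carbonyl carbon, C5 and C6 each bear one hydrogen and share the ring's double bond, and C1 is the ring's one saturated carbon. C1 is a stereocentre and carries a hydrogen and a pyridyl group, with the pyridine nitrogen para to the carbon attached to C1. With the ring open, C7-C5 rises to a double bond, C6-C1 rises to a double bond, and C5-C6 drops to a single bond. The product is an open chain running from the oxygen through C7, C5 and C6 to C1, with the pyridyl group at its end. C7 now carries two double bonds, one to oxygen and one to C5. The C6-C1 double bond is drawn trans, with C5 and the pyridyl group on opposite sides, and C1 is no stereocentre in the product. Every barrier here is an electronic energy at B3LYP-D3(BJ)/def2-SVP; the geometries are those optimised in the gas phase, and a solvent model enters by single-point energies on them; barriers are heights above the reactant at its lowest located minimum. This step's barrier is 18.5 kcal/mol in the gas phase and 19.1 kcal/mol in a conductor-like polarizable continuum model of toluene: the change of medium shifts the barrier by +0.6 kcal/mol. With 919 steps of this class counted, the shift of the barrier has +0.8 kcal/mol as its median and +0.3 kcal/mol to +1.1 kcal/mol as the span of eight in ten; this step is one of the counted; it lies within that span. Where a further step of this class comes in, add 0.8 kcal/mol to the value in the gas phase, and the result estimates that step's barrier in the conductor-like model of toluene, plus or minus 0.5 kcal/mol (so far does the span reach from its median); the margin is as wide as the shift scatters in the class and says nothing of a model's accuracy; with 0.5 kcal/mol of margin on 0.8 kcal/mol, eight cases of ten share the sign of the shift, while its size runs from +0.3 kcal/mol to +1.1 kcal/mol. On the present step 18.5 kcal/mol plus 0.8 kcal/mol comes out at 19.3 kcal/mol; computed in the conductor-like model of toluene, the barrier is 19.1 kcal/mol, and that leaves 0.2 kcal/mol, inside the margin; without the 0.8 kcal/mol of the rule the gap is 0.6 kcal/mol.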